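The bonds that have to be made and broken carry their atom labels in the drawing of the step: `COC(=O)[C:2](C#N)=[N+:6]=[N-:8].N#CC[N:1]=[CH2:4]>>COC(=O)[C@@:2]1(C#N)[N:6]=[N:8][N:1](CC#N)[CH2:4]1`. As drawn, from left to right, this step is a 1,3-dipolar cycloaddition of a diazo compound to an imine. The left side holds two molecules. The diazo compound `COC(=O)[C:2](C#N)=[N+:6]=[N-:8]` has the chain C2, N6, N8, drawn with double bonds C2-N6 and N6-N8, a formal positive charge on N6 and a formal negative charge on the terminal atom N8. At C2 stand a methyl ester group and a cyano group. The imine `[CH2:4]=[N:1]CC#N` has a double bond C4-N1, with C4 as its methylene end and a cyanomethyl group on N1. The right side holds one molecule, `COC(=O)[C@:2]1(C#N)[CH2:4][N:1](CC#N)[N:8]=[N:6]1`, drawn with no formal charge on any atom. Two bonds form: the new bond C2-C4 joins the diazo carbon to the methylene end of the imine, and the new bond N8-N1 joins the terminal diazo nitrogen to the imine nitrogen. No bond drawn on the left is lost outright. C2-N6 drops to a single bond, and C4-N1 drops to a single bond. The product's five-membered ring runs C2, N6, N8, N1, C4, with three adjacent nitrogen atoms. C2 is a quaternary ring carbon, drawn with one defined configuration. The class is one in which two molecules become one; geometries, harmonic frequencies and energies are all computed at B3LYP-D3(BJ)/def2-SVP in the gas phase; each reaction energy is the difference between the separate, relaxed molecules of the two sides: what the product side has, less what the reactant side has; each species counts as an ideal gas at 1 atm, 298.15 K. This step's reaction energy is -16.6 kcal/mol in electronic energy and 0.1 kcal/mol in free energy: a correction of +16.7 kcal/mol. By itself the entropy term is +13.8 kcal/mol: of two molecules' translation and rotation only one molecule's is left in the product; the remaining +2.9 kcal/mol of the correction comes from zero-point energy and thermal enthalpy. Over 22,021 computed steps of every class in which two molecules become one (up to 28 non-hydrogen atoms), the corrections have their median at +18.1 kcal/mol; +16.1 kcal/mol to +19.7 kcal/mol holds four in five; so a step of no known class is estimated by its electronic reaction energy plus 18.1 kcal/mol, with 2.0 kcal/mol as the margin. That count is mostly of cycloadditions, though, and a whole class of any kind can lie outside its margin, often at about 15 kcal/mol. In this class by itself 68 steps are counted: a median correction of +18.6 kcal/mol, with four in five from +17.5 kcal/mol to +19.5 kcal/mol; this step's own correction lies under that range. The reaction energy in free energy of a further step of this class is estimated by its electronic reaction energy plus 18.6 kcal/mol, the margin being 1.1 kcal/mol, as far as that range reaches from the median; what the margin covers is the correction's spread, not the error of a reaction energy. This step by the coarser rule: 1.5 kcal/mol, against 0.1 kcal/mol from the calculation, a gap of 1.4 kcal/mol, inside that rule's margin of 2.0 kcal/mol. The class's rule yields -16.6 kcal/mol plus 18.6 kcal/mol, that is 2.0 kcal/mol, and leaves 1.9 kcal/mol to the computed 0.1 kcal/mol: outside the class's margin of 1.1 kcal/mol; on this step the rule by the count of molecules is the closer of the two.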